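What has to be made, and what has to go? Between `Cl/[CH:3]=[CH:1]/[CH:4]=[CH2:8]` and `COC(=O)[C:5](CO)=[CH2:7]`, two bonds form: C8-C5 and C3-C7. The drawn structures show the rest. C8-C4 drops to a single bond, C1-C3 drops to a single bond, and C5-C7 drops to a single bond, while C4-C1 rises to a double bond. The product `COC(=O)[C@:5]1(CO)[CH2:8][CH:4]=[CH:1][C@@H:3](Cl)[CH2:7]1` is a ring of six carbon atoms. It carries chlorine on C3, and both the ester group and the hydroxymethyl group on C5.

What does the crossing look like? At the saddle point the reacting atoms form a ring of six atoms, with the chlorodiene s-cis and the approach exo. That structure, like the minima on both sides, was optimised at B3LYP-D3(BJ)/def2-SVP in the gas phase. All other levels are single points on those structures.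

Before any energy is quoted, a sceptic asks what kind of energy it is and from where it is counted. The convention is this: unless something else is named, an energy here is an electronic energy at B3LYP-D3(BJ)/def2-SVP in the gas phase, and a barrier is counted from the separated molecules.

How high is the barrier at the level that found the geometries? The calculation gives a barrier in electronic energy above the separated molecules at B3LYP-D3(BJ)/def2-SVP in the gas phase that comes to 10.1 kcal/mol. And what does the step release? The same level yields a -46.2 kcal/mol reaction energy in electronic energy between the separate, relaxed molecules of the two sides at B3LYP-D3(BJ)/def2-SVP in the gas phase.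

How firm is such a number once the level is changed and the structures are kept? Take the nearest name in the list to begin with. There the result is a barrier in electronic energy above the separated molecules at B3LYP/6-31G(d)//B3LYP-D3(BJ)/def2-SVP in the gas phase that comes to 22.3 kcal/mol. Set against the geometry's own level, going from B3LYP-D3(BJ)/def2-SVP to B3LYP/6-31G(d)//B3LYP-D3(BJ)/def2-SVP, in electronic energy in the gas phase, raises the barrier, counted from the separated molecules, by 12.2 kcal/mol. For the two sides of the reaction, this single point brings a -35.2 kcal/mol reaction energy in electronic energy between the separate, relaxed molecules of the two sides at B3LYP/6-31G(d)//B3LYP-D3(BJ)/def2-SVP in the gas phase.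

What about a level of another family? The next single point has a barrier in electronic energy above the separated molecules at M06-2X/6-311+G(d,p)//B3LYP-D3(BJ)/def2-SVP in the gas phase that comes to 14.5 kcal/mol. As to the difference, going from B3LYP-D3(BJ)/def2-SVP to M06-2X/6-311+G(d,p)//B3LYP-D3(BJ)/def2-SVP, in electronic energy in the gas phase, raises the barrier, counted from the separated molecules, by 4.4 kcal/mol. Its companion figure is a -47.3 kcal/mol reaction energy in electronic energy between the separate, relaxed molecules of the two sides at M06-2X/6-311+G(d,p)//B3LYP-D3(BJ)/def2-SVP in the gas phase.

One level remains to be asked about. Its single point comes out with a barrier in electronic energy above the separated molecules at ωB97X-D/6-311+G(d,p)//B3LYP-D3(BJ)/def2-SVP in the gas phase that comes to 17.3 kcal/mol. Here, going from B3LYP-D3(BJ)/def2-SVP to ωB97X-D/6-311+G(d,p)//B3LYP-D3(BJ)/def2-SVP, in electronic energy in the gas phase, raises the barrier, counted from the separated molecules, by 7.1 kcal/mol. For reactants and product it returns a -47.8 kcal/mol reaction energy in electronic energy between the separate, relaxed molecules of the two sides at ωB97X-D/6-311+G(d,p)//B3LYP-D3(BJ)/def2-SVP in the gas phase.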